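`O=c1o[cH:3][cH:5][cH:6][cH:9]1.Cc1ccc([CH:2]=[CH2:1])cc1>>Cc1ccc([C@H:2]2[C@@H:9]3C(=O)O[C@@H:3]([CH:5]=[CH:6]3)[CH2:1]2)cc1`

`O=c1o[cH:3][cH:5][cH:6][cH:9]1.COC(OC)[CH:2]=[CH2:1]>>COC(OC)[C@H:2]1[C@@H:9]2C(=O)O[C@@H:3]([CH:5]=[CH:6]2)[CH2:1]1`

Read from left to right, both reactions drawn here are of one class: each is a Diels-Alder reaction of a 2-pyrone with an alkene.

The one change between the two structures stands on C2 of the alkene: the 4-methylphenyl member carries a 4-methylphenyl group there, the dimethoxymethyl member a dimethoxymethyl group. In the 4-methylphenyl member the group is a benzene ring bonded to C2 through one ring carbon, with a methyl group on the ring position opposite that carbon. In the dimethoxymethyl member the group is a single carbon bonded to C2, to one hydrogen and to two methoxy groups. The other partner is the same molecule in both members: a pyrone, a six-membered ring with one ring oxygen and one carbonyl carbon. Its remaining four ring atoms are C3, C5, C6 and C9, in that order, with C3 bonded to the ring oxygen and C9 to the carbonyl carbon. The alkene consists of C2 and the methylene end C1. Two bonds form in each reaction: C9-C2 and C3-C1. No bond breaks. Each of C2-C1, C5-C3 and C9-C6 drops to a single bond, and C6-C5 rises to a double bond. The changed group therefore sits directly on an atom that gains a bond, while C1 carries no group. Each product is a bridged lactone with C3 and C9 as its bridgeheads. Three two-atom bridges join them: the ester link, the double bond C6-C5, and C2-C1, with the group on C2.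

Either member's barrier starts from the separated molecules; the kind of energy and the medium stay the same throughout: electronic energy, in the gas phase; no structure is optimised anew for either level: the geometries are those of B3LYP-D3(BJ)/def2-SVP; no lower barrier is named where the two lie within 1.0 kcal/mol.

At B3LYP-D3(BJ)/def2-SVP the barrier is 13.3 kcal/mol for the 4-methylphenyl member and 14.6 kcal/mol for the dimethoxymethyl member: the 4-methylphenyl member has the lower barrier, by 1.3 kcal/mol.

For the 4-methylphenyl member the barrier at B3LYP-D3(BJ)/def2-TZVP is 16.7 kcal/mol, for the dimethoxymethyl member it is 18.9 kcal/mol: the two lie 2.2 kcal/mol apart, and the 4-methylphenyl member has the lower barrier.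

Set against B3LYP-D3(BJ)/def2-SVP, B3LYP-D3(BJ)/def2-TZVP moves the 4-methylphenyl member's barrier by +3.4 kcal/mol and the dimethoxymethyl member's by +4.3 kcal/mol: the gap (the dimethoxymethyl member's barrier less the 4-methylphenyl member's) goes from +1.3 kcal/mol to +2.2 kcal/mol and so moves by 0.9 kcal/mol.

For the 178 pairs counted in this class, which 125 reactions make up, barriers move by 4.0 kcal/mol in the median, gaps by 0.4 kcal/mol, each taken without its sign; in eight of ten pairs the gap moves by 0.9 kcal/mol at most; counted over the 128 pairs whose gap is called at B3LYP-D3(BJ)/def2-SVP: the same order at B3LYP-D3(BJ)/def2-TZVP in 116, the other order in 1, too close to call in 11; the count takes in this pair too.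

If a further pair of this class is in question, the estimate of the gap at B3LYP-D3(BJ)/def2-TZVP is the gap at B3LYP-D3(BJ)/def2-SVP, to within 0.9 kcal/mol in eight cases of ten; against a gap's 0.4 kcal/mol, a barrier's own median move is 4.0 kcal/mol: twice as much or more; none of these numbers says how accurate either level is.

For this pair the gap's move is 0.9 kcal/mol: within the 0.9 kcal/mol that covers eight cases of ten; and the order stands: the lower barrier is the 4-methylphenyl member's at B3LYP-D3(BJ)/def2-SVP and at B3LYP-D3(BJ)/def2-TZVP.

How often such an estimate holds was counted on some computed cases of the class; for further cases it may hold less often.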